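Read the drawing first. The chloro member runs as `Cl[C:8]1=[CH:4][CH:5]=[CH:3]C1.c1coc([CH:6]=[O:1])n1>>Cl[C@@:8]12C[C@@H:3]([CH:5]=[CH:4]1)[O:1][C@H:6]2c1ncco1`, and the methoxy member runs as `CO[C:8]1=[CH:4][CH:5]=[CH:3]C1.c1coc([CH:6]=[O:1])n1>>CO[C@@:8]12C[C@@H:3]([CH:5]=[CH:4]1)[O:1][C@H:6]2c1ncco1`. Both use the aldehyde `[O:1]=[CH:6]c1ncco1`, where C6 is the carbonyl carbon and O1 the carbonyl oxygen, and C6 also bears a five-membered ring holding one nitrogen and one oxygen. The other partner is a five-membered carbon ring with the diene running C8, C4, C5, C3: `Cl[C:8]1=[CH:4][CH:5]=[CH:3]C1` has chlorine on C8, and `CO[C:8]1=[CH:4][CH:5]=[CH:3]C1` has the methoxy group on C8. That group is the one change between the two reactions. C8 is an end of the diene and an atom that gains a bond, so the varied group stands directly on a reacting atom.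

Two new bonds to keep in mind: C8-C6 forms, and C3-O1 forms. In the drawing, C6-O1 drops to a single bond, C8-C4 drops to a single bond, C5-C3 drops to a single bond, and C4-C5 rises to a double bond. Both paths are endo, and the reacting atoms form a ring of six atoms at the transition state.

From the structures alone, the forecaster reasoned that the diene would supply the electrons and the aldehyde would accept them. It expected the methoxy group to act as a strong donor and to make the whole diene more nucleophilic. The forecaster expected chlorine to leave the diene somewhat less nucleophilic. It thought that a more nucleophilic diene would lower the barrier. The forecaster concluded that the methoxy member would have the lower barrier, and it guessed a definite gap between the two.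

The level is ωB97M-V/def2-TZVP//B3LYP-D3(BJ)/def2-SVP in the gas phase, the energies are given in electronic energy and a barrier is counted from the separated molecules, unless something else is named. The blind forecast that the methoxy member would have the lower barrier does not hold: the barrier in electronic energy above the separated molecules at ωB97M-V/def2-TZVP//B3LYP-D3(BJ)/def2-SVP in the gas phase for the methoxy member, 18.5 kcal/mol, is higher than that for the chloro member, 17.4 kcal/mol. On the size of the gap, the blind forecast of 2.5 kcal/mol for the gap by which the methoxy member would lie below the other, both barriers taken in electronic energy above the separated molecules at ωB97M-V/def2-TZVP//B3LYP-D3(BJ)/def2-SVP in the gas phase, came out 3.6 kcal/mol too large. Side by side, the barrier in electronic energy above the separated molecules at ωB97M-V/def2-TZVP//B3LYP-D3(BJ)/def2-SVP in the gas phase of the chloro member lies 1.1 kcal/mol below that of the methoxy member.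

With the barriers in hand, look inside each transition state. The charges are IAO charges and the bond orders are of Wiberg's kind, in the IAO basis, at B3LYP-D3(BJ)/def2-SVP. The group sits on C8, and the bond to ask about is C8-C6, alongside C3-O1. At the transition state of the chloro member, C8-C6 and C3-O1 are about equally far along. For how evenly the two bonds change, the pair shows a synchronicity of 0.98 at the transition state of the chloro member and a synchronicity of 0.93 at the transition state of the methoxy member. The two members are about the same in the mean share of their change in bond order that the two forming bonds have made, the charge on C3 and the charge on O1, all at the transition state. The transition state is central in both members.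

Now the end of the step. The reaction energy in electronic energy between the separate, relaxed molecules of the two sides at ωB97M-V/def2-TZVP//B3LYP-D3(BJ)/def2-SVP in the gas phase for the methoxy member, -8.0 kcal/mol, is higher than that for the chloro member, -12.4 kcal/mol.

Back at the transition state, the carbon carrying the varied group comes next. The charge on C8 at the transition state of the methoxy member, 0.21 e, is more positive than that at the transition state of the chloro member, -0.02 e. The other carbon of the new bond is C6. The charge on C6 at the transition state of the chloro member, 0.11 e, is more positive than that at the transition state of the methoxy member, 0.06 e. Does the charge on C6 go along with the barrier here?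

In this pair the lower barrier in electronic energy above the separated molecules at ωB97M-V/def2-TZVP//B3LYP-D3(BJ)/def2-SVP in the gas phase goes with the more positive charge on C6 at the transition state.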